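Look first at the groups around the reacting atoms in `CC[C:7]1=[C:3](C(=O)OC)[C@:9]2(C)[N:2]=[N:11][C@H:8]1[N:1]=[N:10]2>>CC[c:7]1[cH:8][n:11][n:2][c:9](C)[c:3]1C(=O)OC.[N:1]#[N:10]`. C9 carries a methyl group and C8 carries one hydrogen. C9 is bonded to C3, which bears the ester group, and C8 is bonded to C7, which bears the ethyl group. The pair N1 and N10 forms a bridge between C8 and C9, and a second pair, N2 and N11, links the same two carbons. Which bonds have to go? C9-N10 breaks and N1-C8 breaks. N1 and N10 leave as `N#N`, and you keep the ring `CCc1cnnc(C)c1C(=O)OC`. As drawn, from left to right, this step is a retro-Diels-Alder loss of dinitrogen from the bicyclic adduct of an azine and an alkyne.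

What can you make of that from the structures alone? One would expect the two carbon-nitrogen single bonds to be weak. The forecaster reasoned that both would break synchronously through a cyclic transition state. It reasoned that no high-energy diradical would be needed. The forecaster expected the departing pair to gain a full triple bond. It expected the ring left behind to end up fully conjugated. From these gains the forecaster guessed one figure for the barrier and one for the reaction energy.

How high is the climb, then? Here the level is ωB97M-V/def2-TZVP//B3LYP-D3(BJ)/def2-SVP in the gas phase, energies are told in electronic energy and a barrier is measured from the reactant at its lowest located minimum, save where something else is named. For this saddle point the calculation gives a barrier that comes to 2.1 kcal/mol in electronic energy above the reactant at its lowest located minimum at ωB97M-V/def2-TZVP//B3LYP-D3(BJ)/def2-SVP in the gas phase. The blind forecast of 10.0 kcal/mol for the barrier in electronic energy above the reactant at its lowest located minimum at ωB97M-V/def2-TZVP//B3LYP-D3(BJ)/def2-SVP in the gas phase came out 7.9 kcal/mol too high.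

From where do you count? The step has a single reactant. The minimum at the reactant end of the path is a starting point of its own. Counted from it, the step has a barrier that comes to 2.1 kcal/mol in electronic energy above the minimum at the reactant end of the path at ωB97M-V/def2-TZVP//B3LYP-D3(BJ)/def2-SVP in the gas phase.

Now hold the geometries fixed and change only the method. The barrier in electronic energy above the reactant at its lowest located minimum in the gas phase, always with the saddle point and the minima on both sides as optimised at B3LYP-D3(BJ)/def2-SVP, comes to 1.3 kcal/mol at B3LYP-D3(BJ)/def2-SVP, 2.7 kcal/mol at PBE0-D3(BJ)/def2-SVP, 2.5 kcal/mol at ωB97X-D/6-311+G(d,p), 2.8 kcal/mol at ωB97X-D/def2-SVP and 2.1 kcal/mol at ωB97M-V/def2-TZVP. How far does each method move from the one that made the geometries? From B3LYP-D3(BJ)/def2-SVP to PBE0-D3(BJ)/def2-SVP//B3LYP-D3(BJ)/def2-SVP the barrier, counted from the reactant at its lowest located minimum, rises by 1.4 kcal/mol; both barriers are in electronic energy in the gas phase. Then from B3LYP-D3(BJ)/def2-SVP to ωB97X-D/6-311+G(d,p)//B3LYP-D3(BJ)/def2-SVP the barrier, counted from the reactant at its lowest located minimum, rises by 1.2 kcal/mol; both barriers are in electronic energy in the gas phase. Then from B3LYP-D3(BJ)/def2-SVP to ωB97X-D/def2-SVP//B3LYP-D3(BJ)/def2-SVP the barrier, counted from the reactant at its lowest located minimum, rises by 1.5 kcal/mol; both barriers are in electronic energy in the gas phase.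

Does a surrounding continuum change the count? The barrier, counted from the reactant at its lowest located minimum, moves by 0.1 kcal/mol on the way from the gas phase into a conductor-like polarizable continuum model of acetonitrile, at B3LYP-D3(BJ)/def2-SVP, in electronic energy: the two values count as about the same. Then the barrier, counted from the reactant at its lowest located minimum, moves by 0.2 kcal/mol on the way from the gas phase into the SMD (solvation model based on density) continuum model of acetonitrile, at B3LYP-D3(BJ)/def2-SVP, in electronic energy: the two values count as about the same. The other solvent comes next. The barrier, counted from the reactant at its lowest located minimum, moves by 0.1 kcal/mol on the way from the gas phase into a conductor-like polarizable continuum model of toluene, at B3LYP-D3(BJ)/def2-SVP, in electronic energy: the two values count as about the same. Then the barrier, counted from the reactant at its lowest located minimum, moves by 0.1 kcal/mol on the way from the gas phase into the SMD (solvation model based on density) continuum model of toluene, at B3LYP-D3(BJ)/def2-SVP, in electronic energy: the two values count as about the same.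

Where does the step lead? The step shows a reaction energy of -59.4 kcal/mol in electronic energy between the minima at the two ends of the path at B3LYP-D3(BJ)/def2-SVP in the gas phase. The calculation adds a reaction energy of -61.6 kcal/mol in electronic energy between the minima at the two ends of the path at ωB97M-V/def2-TZVP//B3LYP-D3(BJ)/def2-SVP in the gas phase. It also reaches a reaction energy of -59.2 kcal/mol in electronic energy between the separate, relaxed molecules of the two sides at ωB97M-V/def2-TZVP//B3LYP-D3(BJ)/def2-SVP in the gas phase. The blind forecast of -65.0 kcal/mol for the reaction energy in electronic energy between the separate, relaxed molecules of the two sides at ωB97M-V/def2-TZVP//B3LYP-D3(BJ)/def2-SVP in the gas phase came out 5.8 kcal/mol too low.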